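`C=C/[CH:4]=[N+:7](/C)[O-:3].C[C:6](C)=[CH:1]CC#N`

Five atoms make up the ring in which the bonds change, and each deserves checking by name: C4, N7 and O3 belong to one molecule, C6 and C1 to the other. The reaction as drawn carries those labels: `C=C/[CH:4]=[N+:7](/C)[O-:3].C[C:6](C)=[CH:1]CC#N>>C=C[C@@H:4]1[N:7](C)[O:3][C:6](C)(C)[C@H:1]1CC#N`. As drawn, from left to right, this step is a 1,3-dipolar cycloaddition of a nitrone to an alkene.

Read the left side with suspicion. In `C=C/[CH:4]=[N+:7](/C)[O-:3]`, C4 is double-bonded to N7, N7 carries the positive formal charge and a methyl group, O3 carries the negative formal charge, and a vinyl group sits on C4. In `C[C:6](C)=[CH:1]CC#N`, C6 bears two methyl groups and is double-bonded to C1, and C1 bears the cyanomethyl group. Now the right side, `C=C[C@@H:4]1[N:7](C)[O:3][C:6](C)(C)[C@H:1]1CC#N`: C4, N7, O3, C6 and C1 stand in one ring, N7 keeps its methyl group, and neither formal charge is left. Two bonds form: C4-C1 and O3-C6. C4-N7 drops to a single bond, C1-C6 drops to a single bond. The drawing gives the two sides of the arrow and nothing of the path between them; the path has to be inspected point by point. The transition state in the calculation is endo, with the cyanomethyl group as the reference group.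

Before any number is trusted, its terms need stating. The level is B3LYP-D3(BJ)/def2-SVP in the gas phase, the energies are given in electronic energy and a barrier is counted from the complex of the two partners, unless something else is named. By bond order is meant the Wiberg bond order in the IAO basis, by charge the IAO charge.

What do C4-C1 and O3-C6 measure at the opening point of the stretch in which they change? 1% into the stretch of the path in which the bonds change, the electronic energy at B3LYP-D3(BJ)/def2-SVP in the gas phase stands at 9.5 kcal/mol above the complex of the two partners; C4-C1 is 2.75 Å long (bond order 0.04), O3-C6 is 2.50 Å long (0.05).

Where, then, does the transition state lie? The transition state is reached at 52% of the stretch of the path in which the bonds change. How high does it stand? The calculation gives a 23.5 kcal/mol barrier above the complex of the two partners, in electronic energy at B3LYP-D3(BJ)/def2-SVP in the gas phase. A second computed figure stands beside it: a 24.9 kcal/mol barrier above the complex of the two partners, in electronic energy at ωB97M-V/def2-TZVP//B3LYP-D3(BJ)/def2-SVP in the gas phase.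

Do C4-C1 and O3-C6 change together, or one after the other? Along the path C4-C1 and O3-C6 change together. Is either of them ahead at the transition state? C4-C1 and O3-C6 are about equally far along at the transition state. By what point of the stretch has each made half of its change? C4-C1 has made half of its change by 56% of the stretch of the path in which the bonds change, and O3-C6 has made half of its change by 57% of that stretch. How much of the change in bond order is complete at the transition state? The two forming bonds have made 43% of their change in bond order at the transition state, on average: by that measure (under 40% early, over 60% late) it is central; where it lies on the way, in per cent of the stretch, is another measure. The path runs in one stage.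

And what do C4-C1 and O3-C6 measure at the closing point of the stretch? 99% into the stretch of the path in which the bonds change, the electronic energy at B3LYP-D3(BJ)/def2-SVP in the gas phase stands at 1.9 kcal/mol below the complex of the two partners; C4-C1 is 1.63 Å long (bond order 0.91), O3-C6 is 1.58 Å long (0.84). The path goes on beyond the point at 99% of that stretch: the energy there is still 5.8 kcal/mol above the minimum at the product end of the path. For the whole step the calculation finds a reaction energy that comes to -7.7 kcal/mol between the minima at the two ends of the path, in electronic energy at B3LYP-D3(BJ)/def2-SVP in the gas phase. This step's reaction energy is better taken from ωB97M-V/def2-TZVP, which on the same geometries gives -17.3 kcal/mol.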